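How far does the barrier of this step move between two kinds of calculation, does the step go with the others of its class, and what do I allow for on a next one?

Good question, and the answer starts from the drawing: look at which groups sit on the reacting atoms in the reaction as drawn, `CC[C:7](CC)([CH2:6]C(=O)C(F)(F)F)[S@@:9](C)=[O:3]>>CC[C:7](CC)=[CH:6]C(=O)C(F)(F)F.C[S:9][OH:3]`. As drawn, from left to right, this step is a sulfoxide syn elimination.

C7 is a carbon with no hydrogen on it: it carries two ethyl groups, the sulfur S9 and the methylene carbon C6. S9 carries a methyl group and the oxygen O3, drawn with a double bond, and the configuration at this sulfur is drawn as a defined one. C6 carries two hydrogens, one of them H6, and its other neighbour is a carbonyl carbon that bears a trifluoromethyl group. The reactant is a single molecule, a trifluoromethyl ketone with the sulfoxide group on the carbon next but one to the carbonyl carbon.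

Two bonds break, H6-C6 and C7-S9, and one forms, H6-O3, which places the hydrogen from carbon on the sulfoxide oxygen. The one molecule becomes two. In the ketone product, C6-C7 rises to a double bond that stands next to the carbonyl group. In the small product, S9 bears the methyl group and a single bond to O3, and O3 now bears the former H6.

Geometries from B3LYP-D3(BJ)/def2-SVP; on them electronic energies in the gas phase, barriers from the reactant at its lowest located minimum. From B3LYP/def2-SVP to B3LYP-D3(BJ)/def2-SVP this step's barrier goes from 13.2 kcal/mol to 15.6 kcal/mol: by +2.4 kcal/mol. Among the 121 steps of its class computed alike the median move is +1.0 kcal/mol; between +0.1 kcal/mol and +2.1 kcal/mol lie eight of ten: this step lies over the upper end of that span. In size the class's median move, +1.0 kcal/mol, stays under the allowance, so the allowance matters more; the B3LYP-D3(BJ)/def2-SVP barrier of a next step computed alike is estimated from its B3LYP/def2-SVP barrier by adding the class's median, and 1.1 kcal/mol is the allowance: the sum lay that near in eight of ten or more of the steps counted. Left as they are, this step's two barriers are 2.4 kcal/mol apart; once the median is added the distance is 1.4 kcal/mol (the sum: 14.2 kcal/mol): outside the allowance. This step is one of the 121 steps counted. B3LYP-D3(BJ)/def2-SVP puts this step's barrier too low: on the same geometries ωB97M-V/def2-TZVP gives 23.8 kcal/mol.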